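Good morning, everyone; open your notes and look at what sits on the reacting atoms. On one side stands `COC(=O)[C:5]#[N+:7][S-:9]`. There C5 carries a methyl ester group through the carbonyl carbon, C5 is triply bonded to N7, and N7 carries S9. As drawn, N7 bears a formal positive charge and S9 a formal negative one. On the other side stands `CN(C)[C:8]#[N:1]`. There C8 carries a dimethylamino group through its nitrogen, and C8 is triply bonded to N1. You now have one group on each of the two carbons, and you can keep an eye on both of them as we go. Here is the step as drawn: `COC(=O)[C:5]#[N+:7][S-:9].CN(C)[C:8]#[N:1]>>COC(=O)[c:5]1[n:7][s:9][c:8](N(C)C)[n:1]1`. The step drawn here, read from left to right, is a 1,3-dipolar cycloaddition of a nitrile sulfide to a cyano group.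

Read the right-hand side with me. The product is a ring of five atoms. Trace it with your finger: C5 is joined to N7, N7 to S9, S9 to C8, C8 to N1, and N1 back to C5. Compare that with the left-hand side and you can pick out the two new bonds, C5-N1 and S9-C8. The ester group still sits on C5, and the dimethylamino group still sits on C8.

For the energies to come, unless the sentence names something else, read every energy as electronic energy at B3LYP-D3(BJ)/def2-SVP in the gas phase and every barrier as measured from the complex of the two partners. And for the bonds, the bond orders are of Wiberg's kind, in the IAO basis.

Now follow the path from the reactant end. Where does the transition state lie? The transition state is reached at 25% of the stretch of the path in which the bonds change. Look at C5-N1 and S9-C8 there: in the calculation, the point at 25% of the stretch of the path in which the bonds change has an electronic energy at B3LYP-D3(BJ)/def2-SVP in the gas phase of 12.7 kcal/mol above the complex of the two partners, with 1.93 Å for C5-N1 (bond order 0.38), 3.08 Å for S9-C8 (0.11). How high is the climb? The calculation finds a barrier that comes to 12.7 kcal/mol in electronic energy above the complex of the two partners at B3LYP-D3(BJ)/def2-SVP in the gas phase. Beside it stands a barrier that comes to 14.3 kcal/mol in electronic energy above the complex of the two partners at ωB97M-V/def2-TZVP//B3LYP-D3(BJ)/def2-SVP in the gas phase. Is this transition state early or late? Early or late is judged here by the bond orders: on average the two forming bonds have come 20% of their way at the transition state (early under 40%, late over 60%), which makes it early; the place on the way, in per cent of the stretch, is a second measure.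

Do the two new bonds change together, or one after the other? Along the path C5-N1 changes before S9-C8. Take them bond by bond: C5-N1 reaches half of its change at 35% of the stretch of the path in which the bonds change, and S9-C8 reaches half of its change at 68% of that stretch. The path has a single stage.

Now look again at C5-N1 and S9-C8: the point at 99% of the stretch of the path in which the bonds change has an electronic energy at B3LYP-D3(BJ)/def2-SVP in the gas phase of 35.1 kcal/mol below the complex of the two partners, with 1.38 Å for C5-N1 (bond order 1.21), 1.89 Å for S9-C8 (1.00). From the point at 99% of that stretch the energy has 15.4 kcal/mol yet to fall to the minimum at the product end of the path. Over the whole step, the computed figure is a reaction energy that comes to -50.5 kcal/mol in electronic energy between the minima at the two ends of the path at B3LYP-D3(BJ)/def2-SVP in the gas phase. For steps of this kind the more reliable ωB97M-V/def2-TZVP puts the reaction energy about 8 kcal/mol lower than B3LYP-D3(BJ)/def2-SVP does, which would make it about -58 kcal/mol for this step.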